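`Br[c:9]1o[cH:4][cH:1][cH:8]1.COC(=O)OC[CH:3]=[O:6]`

Let us take this slowly at the board. One position varies here: the group on C9, and the groups we try there are bromo, ethyl, acetamido, methoxy, methylthio and chloro. The bromo member gives us the drawing: `Br[c:9]1o[cH:4][cH:1][cH:8]1.COC(=O)OC[CH:3]=[O:6]>>COC(=O)OC[C@@H:3]1[C@H:4]2O[C@:9](Br)([CH:8]=[CH:1]2)[O:6]1`.

Let us read it atom by atom. In the five-membered ring, C9 stands on one side of the ring oxygen and C4 on the other, with C8 and C1 joining them along the carbon path. The second molecule, `COC(=O)OC[CH:3]=[O:6]`, brings the aldehyde carbon C3 and its oxygen O6. Two bonds form in every member: C4-C3 and C9-O6. C3-O6, C4-C1 and C8-C9 drop to single bonds, and C1-C8 rises to a double bond. The reacting atoms C3, C4, C1, C8, C9 and O6 form a ring of six atoms at the transition state of each member.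

What differs sits directly on a reacting atom: C9, the carbon that takes up O6. C4, the carbon that takes up C3, carries a hydrogen in all six members. We can sort the groups by the atom that joins them to C9. Bromo and chloro form a pair, each a halogen alone. Methoxy and methylthio form another pair, oxygen and sulfur each bearing a methyl group. Ethyl and acetamido stand apart, with carbon and nitrogen at C9.

That leaves us three questions. How high is the barrier for each group? How far has each new bond come at the transition state? Which other quantity changes from member to member along with the barrier?

We begin with the heights, and we fix our terms: here the level is ωB97M-V/def2-TZVP//B3LYP-D3(BJ)/def2-SVP in the gas phase, energies are told in electronic energy and a barrier is measured from the separated molecules, save where something else is named. We now put the six side by side, in rising order of the barrier in electronic energy above the separated molecules at ωB97M-V/def2-TZVP//B3LYP-D3(BJ)/def2-SVP in the gas phase: the methoxy member, 11.4 kcal/mol; the acetamido member, 14.6 kcal/mol; the methylthio member, 17.3 kcal/mol; the ethyl member, 18.4 kcal/mol; the chloro member, 20.5 kcal/mol, and the bromo member, 21.2 kcal/mol, about the same. Across the members we read a range of 9.8 kcal/mol between the lowest and the highest value of the barrier in electronic energy above the separated molecules at ωB97M-V/def2-TZVP//B3LYP-D3(BJ)/def2-SVP in the gas phase in the series.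

Now we go to the transition state itself, and for this part of the board, the charges are IAO charges and the bond orders are of Wiberg's kind, in the IAO basis, at B3LYP-D3(BJ)/def2-SVP. Where on the path do we stand? The transition state is central in all six members. Which of the two new bonds has come further? C4-C3 is further along than C9-O6 at the transition state of the methoxy member, and at the transition state of the bromo member, C4-C3 is further along than C9-O6.

Let us write down the distances themselves, taking the carbon-carbon bond to begin with. The optimised structures have C4-C3 measuring 1.82 Å at the transition state of the methoxy member, C4-C3 measuring 1.77 Å at the transition state of the methylthio member and C4-C3 measuring 1.85 Å at the transition state of the bromo member. The new bond at the carbon bearing the group comes next, and we line up all six, in rising order of the length of C9-O6 at the transition state: the bromo member, 2.06 Å, and the chloro member, 2.06 Å, and the ethyl member, 2.06 Å, about the same; the acetamido member, 2.13 Å, and the methylthio member, 2.13 Å, about the same; the methoxy member, 2.19 Å. Does the barrier go along with the C9-O6 distance at the transition state?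

Among the six members, in every pair that differs in both, the lower barrier in electronic energy above the separated molecules at ωB97M-V/def2-TZVP//B3LYP-D3(BJ)/def2-SVP in the gas phase goes with the longer C9-O6 distance at the transition state; in three further pairs the barrier differs though that distance does not.

Now the charges, on O6 and then on C9. For the oxygen we write in rising order of the charge on O6 at the transition state: the methoxy member, -0.57 e, and the acetamido member, -0.56 e, and the methylthio member, -0.55 e, about the same; the ethyl member, -0.52 e, and the chloro member, -0.51 e, and the bromo member, -0.50 e, about the same. For the carbon that carries the group we write in rising order of the charge on C9 at the transition state: the methylthio member, 0.18 e; the bromo member, 0.22 e; the chloro member, 0.27 e; the ethyl member, 0.33 e; the acetamido member, 0.40 e; the methoxy member, 0.49 e. Does the barrier go along with the charge on C9 at the transition state?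

Among the six members, in eleven of the fourteen pairs that differ in both, the lower barrier in electronic energy above the separated molecules at ωB97M-V/def2-TZVP//B3LYP-D3(BJ)/def2-SVP in the gas phase goes with the more positive charge on C9 at the transition state, in the other three with the less positive.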